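Seeing `N#Cc1cccc(-c2cccc(-[c:2]3[n:5][s:3][c:8](=O)[o:7]3)c2)c1>>N#Cc1cccc(-c2cccc([C:2]#[N+:5][S-:3])c2)c1.O=[C:8]=[O:7]`, the forecaster thought of a single five-membered ring that would come apart into two fragments at once.

What does the drawing show? The ring of the reactant runs through C2, N5, S3, C8 and O7. C8 carries the carbonyl oxygen, and C2 carries a biaryl group with a cyano group on its outer ring. Two ring bonds break, C2-O7 and S3-C8. The atoms C8 and O7 leave with the carbonyl oxygen as carbon dioxide, and the chain of C2, N5 and S3 stays on the aryl group. The step drawn here, read from left to right, is a loss of carbon dioxide from a 1,3,4-oxathiazol-2-one to a nitrile sulfide.

How high should the climb be? The forecaster reasoned that carbon dioxide would be a very stable fragment to release. It argued that the nitrile sulfide would be a high-energy, weakly bound dipole. It judged that the ring would be robust. The forecaster concluded that opening this ring would take forcing heat. The remote cyano group was thought to have a small effect on the barrier.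

What should happen to the two breaking bonds? The forecaster expected them to stretch unevenly. It reasoned that the sulfur-carbon bond would be the softer one, with a long stretch at the saddle point. It thought that the carbonyl carbon would already be partly on its way to the linear dioxide. The carbon-oxygen bond was thought to be stiffer, with a smaller stretch.

And what should the saddle point look like? The forecaster reasoned that both bonds would be broken to a significant degree, with neither of them gone. It assumed that the nitrile sulfide fragment would be only partly linearised. The forecaster concluded that the transition state would sit midway between reactant and products, in a central position.

Now the climb itself. Energies are given in electronic energy at ωB97M-V/def2-TZVP//B3LYP-D3(BJ)/def2-SVP in the gas phase, unless something else is named, and a barrier is counted from the reactant at its lowest located minimum. The calculation gives a barrier of 41.6 kcal/mol in electronic energy above the reactant at its lowest located minimum at ωB97M-V/def2-TZVP//B3LYP-D3(BJ)/def2-SVP in the gas phase. The blind forecast of 32.0 kcal/mol for the barrier in electronic energy above the reactant at its lowest located minimum at ωB97M-V/def2-TZVP//B3LYP-D3(BJ)/def2-SVP in the gas phase lies 9.6 kcal/mol under the calculated value.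

What happens to the carbon-oxygen bond? The optimised structures have C2-O7 measuring 1.37 Å at the reactant end of the path, and then C2-O7 measuring 2.05 Å at the transition state. The forecast of 1.90 Å for C2-O7 is 0.15 Å shorter than the calculated value and counts as a hit.

What happens to the sulfur-carbon bond? The computed path has S3-C8 measuring 1.79 Å at the reactant end of the path, and then S3-C8 measuring 2.19 Å at the transition state. The forecast of 2.20 Å for S3-C8 is 0.01 Å longer than the calculated value and counts as a hit. But the guess that the carbon-oxygen bond would have the smaller stretch does not hold: C2-O7 stretches more than S3-C8.

Where does the charge go on the way up? By bond order is meant the Wiberg bond order in the IAO basis, by charge the IAO charge, at B3LYP-D3(BJ)/def2-SVP. On the sulfur atom the path carries a charge of 0.35 e on S3 at the reactant end of the path, and then a charge of 0.11 e on S3 at the transition state. The departing carbon has a charge of 0.37 e on C8 at the reactant end of the path, and then a charge of 0.51 e on C8 at the transition state. Its oxygen partner in the ring has a charge of -0.30 e on O7 at the reactant end of the path, and then a charge of -0.44 e on O7 at the transition state.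

How far have the bonds come at the saddle point? This structure has a single imaginary frequency of 409i cm-1. Of the stretching of the two breaking bonds in the imaginary mode, C2-O7 makes up 60%. The optimised geometry puts the breaking bonds at C2-O7 with a bond order of 0.27 at the transition state and S3-C8 with a bond order of 0.53. Beside them stand C2-N5 with a bond order of 2.22 and C8-O7 with a bond order of 1.54. C2-O7 stands at 74% of its change in bond order, and S3-C8 stands at 50% of its change in bond order. The two breaking bonds have made 62% of their change in bond order on average. The blind forecast that the transition state would be central does not hold: the saddle point is late.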